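`CC(C)[CH2:2][C:3]([N:5]([CH2:1]c1ccccc1-c1ccccc1)[C@H:4]1CCNC1)=[O:6]`

The isobutyl end, the pyrrolidine ring with its stereocentre at C4 and the benzyl group with its ortho phenyl are the same on both sides of this step: `CC(C)[CH2:2][C:3]([N:5]([CH2:1]c1ccccc1-c1ccccc1)[C@H:4]1CCNC1)=[O:6]`. The moving part is the bond C3-N5, which joins the carbonyl carbon to a nitrogen carrying the benzyl methylene C1 and the ring methine C4, while C3 also holds O6 and the acyl methylene C2. No bond forms or breaks: this is a turn around the carbon-nitrogen bond of a tertiary amide. C1 and C4 trade places: C1 is on the side of O6 in the starting form, C4 in the final form. Both energies and geometries rest on OrbMol v2, a neural network potential.

The forecaster had the drawing, the type of step and a note on the start, and no number. It judged the starting form the less comfortable rotamer, as the branched methine C4 was pressed against the acyl methylene C2, whereas the carbonyl oxygen O6 offered a smaller neighbour toward which the methine hydrogen could point. Moving C4 to the oxygen side promised to relieve this strain, the ring amine hydrogen might gain a weak contact with O6 in the gas phase, and the flexible benzyl group could swing clear beside C2, and it therefore placed the end somewhat below the start. For the barrier it reasoned from the loss of nitrogen-to-carbonyl resonance, which usually costs a tertiary amide in the gas phase a substantial energy. Crowding on nitrogen destabilised the planar starting form and trimmed that cost, and the ring amine hydrogen might help a little by touching the exposed nitrogen lone pair as the nitrogen pyramidalised at the saddle. Beginning from the strained rotamer, it settled on a figure somewhat under the customary range. At the saddle it pictured the axis losing its partial double-bond character and stretching to a near-single-bond length.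

The calculation then followed the path from the starting form across the top of the barrier to the final form. Gas-phase electronic energy is meant, counted from the starting form. The path crosses a saddle point 14.0 kcal/mol above the start. The barrier rests on one initial conformer. The guess for the barrier, 16.0 kcal/mol, turned out 2.0 kcal/mol too high. The step ends 1.4 kcal/mol below its start. The guess of -1.0 kcal/mol for the end minus the start came out 0.4 kcal/mol too high. The final form faces a return barrier of 15.4 kcal/mol. Only one of the two paths over the top was followed.

The geometry begins with the axis itself. C3-N5 goes from 1.37 Å in the starting form to 1.44 Å at the top of the barrier and to 1.37 Å in the final form. The guess for the axis at the transition state, 1.45 Å, proved 0.01 Å too long. The nitrogen and the substituents it carries take part in the motion as well. The angle sum at N5 goes from 359° in the starting form to about 340° at the top of the barrier and to 359° in the final form. The torsion angle O6-C3-N5-C1 passes from about 5° in the starting form to 58° at the top of the barrier and to about 170° in the final form. The torsion O6-C3-N5-C4 is about -165° in the starting form, -71° at the top of the barrier and about 5° in the final form. At the top of the barrier C1 and C4 straddle the carbonyl plane and lean toward O6. The remaining bonds at the carbonyl carbon complete the account. At the top of the barrier C3-O6 comes to 1.21 Å; it is 1.22 Å in the starting form and 1.22 Å in the final form. In the starting form C3-C2 is 1.52 Å, at the top of the barrier 1.50 Å, in the final form 1.52 Å. OrbMol v2 aims to copy ωB97M-V with def2-TZVPD.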